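`CC(C)c1cc[c:5](-[c:6]2[n:1][o:8][c:7](=O)[o:9]2)cn1`

C5-N1 forms, and C5-C6, N1-O8 and C7-O9 break, in this reaction: `CC(C)c1cc[c:5](-[c:6]2[n:1][o:8][c:7](=O)[o:9]2)cn1>>CC(C)c1cc[c:5]([N:1]=[C:6]=[O:9])cn1.O=[C:7]=[O:8]`. As drawn, from left to right, this step is a loss of carbon dioxide from a dioxazolone to an isocyanate (the Lossen type).

The left side is one molecule, `CC(C)c1cc[c:5](-[c:6]2[n:1][o:8][c:7](=O)[o:9]2)cn1`: a pyridine that carries a five-membered ring of two carbons, two oxygens and one nitrogen. Within that ring, C6 is bonded to N1 and O9, N1 is bonded to O8, and C7 lies between O8 and O9 and carries an exocyclic carbonyl oxygen. The right side is two molecules. One is the isocyanate `CC(C)c1cc[c:5]([N:1]=[C:6]=[O:9])cn1`, in which C5 bears N1, N1 is double-bonded to C6, and C6 is double-bonded to O9. The other is carbon dioxide, `O=[C:7]=[O:8]`, with C7 double-bonded to O8 and to the oxygen that was the carbonyl oxygen of the ring.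

C5 is a carbon of the pyridine ring. It stands para to the ring carbon that bears the isopropyl group and meta to the pyridine nitrogen, an atom distinct from N1. Neither C5, C6 nor N1 carries a hydrogen. C5 passes from C6 to N1. C6-O9, drawn single in the ring, rises to a double bond. O8-C7, also drawn single in the ring, rises to a double bond.

Both levels are run on one set of geometries, from B3LYP-D3(BJ)/def2-SVP; the comparison is of electronic energies in the gas phase; each reaction energy is taken between the separate, relaxed molecules of the two sides. From M06-2X/def2-TZVP to ωB97M-V/def2-TZVP this step's reaction energy goes from -39.5 kcal/mol to -37.8 kcal/mol; that is a shift of +1.7 kcal/mol. Within the class, over 256 counted steps, the same change of level shifts the reaction energy by +1.6 kcal/mol in the median, by +1.4 kcal/mol to +1.9 kcal/mol in eight of ten; this step, one of those counted, lies inside that span. As to a further step of the class, the estimate of the reaction energy at ωB97M-V/def2-TZVP is the value at M06-2X/def2-TZVP plus 1.6 kcal/mol, with a margin of 0.3 kcal/mol, that span's farthest reach from its median; what the margin covers is the shift's spread among the counted steps, not the error of either level. Worked on this step, -39.5 kcal/mol plus 1.6 kcal/mol makes -37.9 kcal/mol; the value computed at ωB97M-V/def2-TZVP is -37.8 kcal/mol; 0.1 kcal/mol apart, inside the margin.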